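At the reactant end of the path two separate molecules lie side by side. One is `[CH:7]#[N+:8][O-:4]`, a chain of three heavy atoms in which C7 carries a hydrogen and a triple bond to N8, N8 bears the positive formal charge, and O4 at the other end bears the negative one. The other is `COC(=O)[C:6](Cl)=[CH2:5]`, an alkene whose C5 is a plain methylene end and whose C6 carries both the chlorine and the methyl ester group.

The product is `COC(=O)[C@:6]1(Cl)[O:4][N:8]=[CH:7][CH2:5]1`. Reading it against the two reactants tells which bonds have to change. C7-C5 forms and O4-C6 forms, and with them a five-membered ring is closed that holds O4, N8, C7, C5 and C6. Inside the ring C7-N8 drops to a double bond and C5-C6 drops to a single bond. The chlorine and the ester group stay on C6, which now also carries O4.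

That leaves several things open. How high is the climb? Where on the way does the top lie? Do the two new bonds close side by side, or one after the other? And where do the atoms stand at the product end?

Answering any of this needs a common measure. For the energies, the level is B3LYP-D3(BJ)/def2-SVP in the gas phase and the energies are given in electronic energy, unless something else is named; a barrier is counted from the complex of the two partners. For the bonds, by bond order is meant the Wiberg bond order in the IAO basis.

The place to look at now is the top of the path, where the reacting atoms form a ring of five atoms, with the ester carbonyl group s-cis to the reacting C5-C6 double bond. What matters there is the distance across each of the two gaps, from C7 to C5 and from O4 to C6. In the calculation, at 25% of the stretch of the path in which the bonds change the electronic energy at B3LYP-D3(BJ)/def2-SVP in the gas phase is 12.7 kcal/mol above the complex of the two partners, with C7-C5 at 2.12 Å (bond order 0.35), O4-C6 at 2.53 Å (0.15).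

How high is the climb, then? The saddle point stands for a barrier of 12.7 kcal/mol in electronic energy above the complex of the two partners at B3LYP-D3(BJ)/def2-SVP in the gas phase. On the same geometries the second method gives a barrier of 16.6 kcal/mol in electronic energy above the complex of the two partners at ωB97M-V/def2-TZVP//B3LYP-D3(BJ)/def2-SVP in the gas phase.

Next comes the question of sequence. Two bonds close in this ring, one between two carbon atoms and one between oxygen and the carbon that bears the chlorine. Computed bond orders followed from one end to the other settle it: along the path O4-C6 lags behind C7-C5.

What remains is the product end. There the things to read are the two new ring bonds once more, and the energy of the closed ring relative to the starting complex: at 99% of the stretch of the path in which the bonds change the electronic energy at B3LYP-D3(BJ)/def2-SVP in the gas phase is 32.0 kcal/mol below the complex of the two partners, with C7-C5 at 1.50 Å (bond order 1.01), O4-C6 at 1.52 Å (0.89).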